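`CC(C)O[C:8](=[O:1])[CH:5]=[C:6]=[O:9].c1csc([CH:4]=[O:10])c1`

Which bonds have to be made, and which broken? Look for O1-C4 and C6-O10 in the labelled reaction: `CC(C)O[C:8](=[O:1])[CH:5]=[C:6]=[O:9].c1csc([CH:4]=[O:10])c1>>CC(C)O[C:8]1=[CH:5][C:6](=[O:9])[O:10][C@@H:4](c2cccs2)[O:1]1`. As drawn, from left to right, this step is a [4+2] cycloaddition of an alpha-oxoketene with a carbonyl compound to a 1,3-dioxin-4-one.

What are you looking at on the left? Two molecules. The ketene `CC(C)O[C:8](=[O:1])[CH:5]=[C:6]=[O:9]` has C6 doubly bonded to both O9 and C5; C5 carries one hydrogen and is joined to C8, the carbonyl carbon of an isopropyl ester, with O1 as its carbonyl oxygen. The second molecule, `[O:10]=[CH:4]c1cccs1`, is an aldehyde: C4 carries one hydrogen, is doubly bonded to O10, and is attached to a thiophene ring at a carbon next to sulfur.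

And on the right? One molecule, `CC(C)O[C:8]1=[CH:5][C:6](=[O:9])[O:10][C@@H:4](c2cccs2)[O:1]1`. It holds a six-membered ring with two ring oxygens. Read that ring from C8 through C5, C6, O10, C4 and O1, and you are back at C8.

O1-C4 is a new bond, from the former ester carbonyl oxygen to the former aldehyde carbon. C6-O10 is a new bond, from the former ketene carbon to the former aldehyde oxygen. Does any bond break outright? None does. C4-O10 drops to a single bond, C5-C6 drops to a single bond, and O1-C8 drops to a single bond, while C8-C5 rises to a double bond.

What sits at the reacting atoms in the product? C4 bears its hydrogen and the thiophene ring and is drawn as a stereocentre. C6 bears O9 as a carbonyl oxygen, and C8 bears the isopropoxy group.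

Electronic energies in the gas phase are used throughout; by reaction energy is meant the difference between the separate, relaxed molecules of the two sides; only the level of the energy changes: the geometries are those of B3LYP-D3(BJ)/def2-SVP. The reaction energy of this step is -14.7 kcal/mol at B3LYP-D3(BJ)/def2-SVP, -6.9 kcal/mol at B3LYP-D3(BJ)/def2-TZVP: a shift of +7.8 kcal/mol. Over 473 counted steps of this class, the shift has its median at +7.6 kcal/mol; +6.4 kcal/mol to +9.2 kcal/mol holds eight of ten; this step, one of those counted, lies inside that span. With a further step of this class in hand, the estimate of the reaction energy at B3LYP-D3(BJ)/def2-TZVP is the value at B3LYP-D3(BJ)/def2-SVP plus 7.6 kcal/mol; the margin is 1.6 kcal/mol, as far as that span reaches from the median; that margin is on the change of level alone. This step by the rule: -14.7 kcal/mol plus 7.6 kcal/mol comes to -7.1 kcal/mol, against -6.9 kcal/mol at B3LYP-D3(BJ)/def2-TZVP; 0.2 kcal/mol apart, inside the margin. With the geometries unchanged, a better level, ωB97M-V/def2-TZVP, gives this step a reaction energy of -13.9 kcal/mol.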